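At the reactant end of the path stands a small ring, and a sceptic counts its atoms before accepting anything else. The reaction as drawn is `CO[C:7]1=[N:4][C@H:6](C[Si](C)(C)C)[CH2:3]1>>CO[C:7](/[N:4]=[CH:6]\C[Si](C)(C)C)=[CH2:3]`. Does the ring really hold four atoms? Walk round it: C7, N4, C6, C3, and back to C7. Which atoms carry the substituents? C7 bears the methoxy group and a double bond to N4, C6 bears one hydrogen and the methylene group that leads to the trimethylsilyl group, and C3 is a ring methylene joined to both C7 and C6. As drawn, from left to right, this step is a four-electron ring opening of a 1-azetine.

What must change to get from the left side to the right? On the right, C3 and C6 are no longer joined, so C3-C6 breaks. C3-C7 rises to a double bond. N4-C6 rises to a double bond. C7-N4 drops to a single bond. The open chain on the right runs C3, C7, N4, C6. Does any hydrogen move? C3 has two hydrogens on both sides and C6 has one on both sides. One bond breaks, no new bond forms, and three bonds change their order. The drawing stops there. It gives no height and no position for the saddle point between the two structures, and those have to come from the calculation.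

Throughout, energies are given in electronic energy at B3LYP-D3(BJ)/def2-SVP in the gas phase, unless something else is named, and a barrier is counted from the minimum at the reactant end of the path. The charges are IAO charges and the bond orders are of Wiberg's kind, in the IAO basis.

Look at C3-C6, the bond that must break. Where do its two carbons stand, and at what energy? At 3% of the stretch of the path in which the bonds change the electronic energy at B3LYP-D3(BJ)/def2-SVP in the gas phase is 15.0 kcal/mol above the minimum at the reactant end of the path, with C3-C6 at 1.76 Å (bond order 0.91).

Does a single climb separate the two ends, or several? The path runs in one stage. Where on the stretch does the transition state lie? The transition state lies at 48% of the stretch of the path in which the bonds change. Is that position central or lopsided? Judged by how far the bond changes have come, the transition state is central. How high does it stand? The climb comes out as a 39.5 kcal/mol barrier in electronic energy above the minimum at the reactant end of the path at B3LYP-D3(BJ)/def2-SVP in the gas phase. Beside it stands a 43.8 kcal/mol barrier in electronic energy above the minimum at the reactant end of the path at ωB97M-V/def2-TZVP//B3LYP-D3(BJ)/def2-SVP in the gas phase.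

Back to C3-C6, beyond the top: what remains of it? At 74% of the stretch of the path in which the bonds change the electronic energy at B3LYP-D3(BJ)/def2-SVP in the gas phase is 31.3 kcal/mol above the minimum at the reactant end of the path, with C3-C6 at 2.46 Å (bond order 0.20). The point at 74% of that stretch is not the path's end: its energy stands 28.5 kcal/mol above the minimum at the product end of the path. The step as a whole carries a reaction energy in electronic energy between the minima at the two ends of the path at B3LYP-D3(BJ)/def2-SVP in the gas phase that comes to 2.8 kcal/mol.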